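`C1CC2(CC[N:7](CC2)[c:12]2c(cn[cH:13][c:8]2-[c:6]2[c:4]([CH:2]=[O:3])[cH:9]s[cH:1]2)Cl)C(N1)=O`

The part that moves is the bond C6-C8, which joins a thiophene ring to a pyridine ring. Here is the molecule, with its start and end drawn alike: `C1CC2(CC[N:7](CC2)[c:12]2c(cn[cH:13][c:8]2-[c:6]2[c:4]([CH:2]=[O:3])[cH:9]s[cH:1]2)Cl)C(N1)=O` C6 belongs to the thiophene and C8 to the pyridine, and the pyridine carries a chlorine beside C12. N7 links C12 to a piperidine ring, which shares a spiro carbon with a five-membered lactam. What does this bond do? The step is the passage of two joined aromatic rings through a common plane. What flanks C6-C8? Next to the axis, C1 bears a hydrogen, C4 bears an acyl carbon, C13 bears a hydrogen and C12 bears a nitrogen substituent. Where do those atoms go during the passage? In the flat form C4 lines up with C13, and C1 with C12. Where do the results below come from? A neural network potential named OrbMol v2 gave both energies and geometries.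

The forecaster, working from the drawing alone, took N7 on C12 as the main source of strain, pushed toward the moving bond by the chlorine on its other side. The forecaster also judged that this chlorine kept the piperidine ring from lying flat against the pyridine, leaving its methylene groups above and below the ring plane and making N7 wider across the passage. On the thiophene, the forecaster noted the formyl group on C4 and only H1 on C1, and counted the outward splay of the five-membered ring as relief. The forecaster pictured the start as strongly twisted but short of perpendicular, with some conjugation kept and a small hydrogen on each side. This passage seemed the favourable one to the forecaster, as each large group met a hydrogen, with the formyl group facing H13 and H1 facing N7. The forecaster judged H1 pressing on N7 and its methylenes to be the worse contact. Reasoning that the formyl group could turn away, both ring bonds could bend in the plane, and regained conjugation could offset a little of the cost, the forecaster committed to a moderate barrier.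

Now you can set that forecast beside the calculation. The potential mimics ωB97M-V/def2-TZVPD. What does the passage cost? Values are gas-phase electronic energy, measured from the starting minimum. The passage has an 11.7 kcal/mol barrier. One initial conformer lies behind the barrier. On the barrier the forecaster gave 8.0 kcal/mol, which is 3.7 kcal/mol too low. How do the two ends compare? The end lies at 0.2 kcal/mol against the start, which counts as level.

What happens to the geometry? The twist of one ring against the other reads 10° in the transition structure, against about 70° in the form it leaves and about 70° in the form it reaches. On the twist at the start the forecaster offered 62°, which is about 8° too narrow. The torsion C4-C6-C8-C12 is 167° at the saddle point. Which contacts does the passage pay for? On the edge where C4 faces C13, the closest contact at the saddle point is H2···H13 at 1.82 Å, and where C1 passes C12, H1···N7 closes to 2.19 Å in the transition state. Does the axis itself give way? C6-C8 is 1.49 Å at all three points. Does an angle at C8 give way instead? The angle C6-C8-C12 runs from 122° in the form it leaves to 125° at the saddle point and to 122° in the form it reaches. What else moves with the rings? A turn about C2-C4 comes with the motion, and a turn about C12-N7 comes with the motion. Those bonds hold the formyl group and the piperidine ring. Only this passage was computed, not the one that brings C4 past C12.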